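Question: for the loss of dihydrogen from `[H]/N=C1/CO[C@H](C)O1`, how high is the barrier at each of four levels of theory when one set of optimised structures is used throughout?

Answer. Start with the labelled reactant, `[H]/N=[C:4]1\[O:5][C@@H:3](C)[O:10][CH2:8]1`. It is a ring of five atoms: C8, C4, O5, C3 and O10. C3 sits between the two ring oxygens O5 and O10 and carries a methyl group and the hydrogen H3. C8 is a methylene carbon between O10 and C4, and H8 is one of its hydrogens. C4 bears the exocyclic imine nitrogen and is bonded to O5. The two hydrogens that leave therefore stand on the two carbons flanking O10.

The products are `C[c:3]1[o:5][c:4]([NH-])[cH:8][o+:10]1` and `[H][H]`. Reading the whole change from `[H]/N=[C:4]1\[O:5][C@@H:3](C)[O:10][CH2:8]1>>C[c:3]1[o:5][c:4]([NH-])[cH:8][o+:10]1.[H][H]`, C3-H3 breaks, C8-H8 breaks and H3-H8 forms. The ring product is drawn with a positive formal charge on O10 and a negative one on the exocyclic nitrogen. At the saddle point the reacting atoms form a ring of five atoms.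

The saddle point and the minima on both sides were optimised at B3LYP-D3(BJ)/def2-SVP in the gas phase; every other level is a single point on those structures. Two questions are open. How high is the barrier at each level? By how much does each other level move it against the geometry's own level?

A convention comes before any energy: unless something else is named, an energy here is an electronic energy at B3LYP-D3(BJ)/def2-SVP in the gas phase, and a barrier is counted from the minimum at the reactant end of the path.

For the barriers, the calculation gives the following result: with the saddle point and the minima on both sides kept as optimised at B3LYP-D3(BJ)/def2-SVP, the barrier in electronic energy above the minimum at the reactant end of the path in the gas phase comes to 71.2 kcal/mol at B3LYP-D3(BJ)/def2-SVP, 72.6 kcal/mol at B3LYP/def2-SVP, 78.8 kcal/mol at M06-2X/def2-TZVP and 77.8 kcal/mol at ωB97M-V/def2-TZVP.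

The reaction energies are a separate matter. At the geometry's own level the calculation gives a 59.3 kcal/mol reaction energy in electronic energy between the minima at the two ends of the path at B3LYP-D3(BJ)/def2-SVP in the gas phase. Next comes a 59.1 kcal/mol reaction energy in electronic energy between the minima at the two ends of the path at B3LYP/def2-SVP//B3LYP-D3(BJ)/def2-SVP in the gas phase. The third level yields a 63.8 kcal/mol reaction energy in electronic energy between the minima at the two ends of the path at M06-2X/def2-TZVP//B3LYP-D3(BJ)/def2-SVP in the gas phase. The fourth yields a 64.3 kcal/mol reaction energy in electronic energy between the minima at the two ends of the path at ωB97M-V/def2-TZVP//B3LYP-D3(BJ)/def2-SVP in the gas phase.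

Now the shifts of the barrier, in the same order of levels. According to the calculation, going from B3LYP-D3(BJ)/def2-SVP to B3LYP/def2-SVP//B3LYP-D3(BJ)/def2-SVP, in electronic energy in the gas phase, raises the barrier, counted from the minimum at the reactant end of the path, by 1.4 kcal/mol. Likewise, going from B3LYP-D3(BJ)/def2-SVP to M06-2X/def2-TZVP//B3LYP-D3(BJ)/def2-SVP, in electronic energy in the gas phase, raises the barrier, counted from the minimum at the reactant end of the path, by 7.6 kcal/mol. Finally, going from B3LYP-D3(BJ)/def2-SVP to ωB97M-V/def2-TZVP//B3LYP-D3(BJ)/def2-SVP, in electronic energy in the gas phase, raises the barrier, counted from the minimum at the reactant end of the path, by 6.6 kcal/mol.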